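In the step `Cc1cc(C2CC2)c[n:9]c1.[CH2:3]1[O:7][O:4]1>>Cc1cc(C2CC2)c[n+:9]([O-:7])c1.[CH2:3]=[O:4]`, which bonds are new on the product side, which are gone, and what sits at the reacting atoms? N9 is the ring nitrogen of the pyridine `Cc1c[n:9]cc(C2CC2)c1`, bonded to two ring carbons that each bear one hydrogen; the next ring carbons on either side carry a methyl group and a cyclopropyl group, one each. O7 and O4 are the two oxygens of the dioxirane `[CH2:3]1[O:7][O:4]1`, bonded to each other and each to C3, a methylene carbon with two hydrogens. The step drawn here, read from left to right, is an oxidation of a pyridine at nitrogen to its N-oxide by a dioxirane. The dioxirane is a three-membered ring of one carbon and two oxygens. On the product side, N9-O7 is a new bond, and it makes `Cc1cc(C2CC2)c[n+:9]([O-:7])c1`, in which N9 bears a formal positive charge and O7, bonded to N9 alone, a formal negative charge. O7 passes to N9 from both of its partners in the dioxirane: O7-O4 breaks and O7-C3 breaks, which opens the ring. O4-C3 rises to a double bond, and C3 with its two hydrogens and O4 make up the second product, formaldehyde, `C=O`. By reaction energy is meant the difference between the separate, relaxed molecules of the two sides; the two levels differ in how the energy is computed, not in the structures: the geometries are those of B3LYP-D3(BJ)/def2-SVP; the energies are electronic, in the gas phase. This step's reaction energy is -34.0 kcal/mol at B3LYP/def2-SVP and -34.9 kcal/mol at B3LYP-D3(BJ)/def2-SVP, a shift of -0.9 kcal/mol. For this class (36 counted steps), the same change of level shifts the reaction energy by -0.7 kcal/mol in the median, by -1.3 kcal/mol to -0.3 kcal/mol in eight of ten; not among those counted, this step lies inside that span. For a further step of this class, the class's rule gives that step's reaction energy at B3LYP-D3(BJ)/def2-SVP as the one at B3LYP/def2-SVP less 0.7 kcal/mol, usually to within 0.6 kcal/mol (how far that span reaches from its median); the margin tells how well the one level can stand in for the other in this class, not how accurate either is; the margin, 0.6 kcal/mol, is more than half of the median's 0.7 kcal/mol: the rule tells which way the reaction energy shifts rather than by how much. Applied to this step, the rule turns -34.0 kcal/mol into -34.7 kcal/mol (less 0.7 kcal/mol); the value computed at B3LYP-D3(BJ)/def2-SVP is -34.9 kcal/mol; the two values lie 0.2 kcal/mol apart, inside the margin; if the 0.7 kcal/mol is left out, the gap comes to 0.9 kcal/mol.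

How often such an estimate holds was counted on some computed cases of the class; for further cases it may hold less often.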